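The question: for the step `FC(F)(F)[C:1]#[N+:7][O-:2].C[C:6](C(F)F)=[O:5]>>C[C@@:6]1(C(F)F)[O:2][N:7]=[C:1](C(F)(F)F)[O:5]1`, how high is the barrier, and where along the path does the transition state lie?

The ring of atoms in which the bonds change has five members at the transition state: C1, N7, O2, C6 and O5, going round. Three of these atoms come from `[O-:2][N+:7]#[C:1]C(F)(F)F`: C1 carries the trifluoromethyl group and is triple-bonded to N7, and N7, with a formal positive charge, is bonded to O2, with a formal negative charge. The other two come from `C[C:6](=[O:5])C(F)F`: C6 carries a methyl group and a difluoromethyl group and is double-bonded to O5. Two bonds form, C1-O5 and O2-C6, and each joins an end of the one molecule to an end of the other. As drawn, C1-N7 drops to a double bond and O5-C6 drops to a single bond. O2-N7 is drawn as a single bond on both sides.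

The product `C[C@@:6]1(C(F)F)[O:2][N:7]=[C:1](C(F)(F)F)[O:5]1` is a ring of five atoms: two oxygens, one nitrogen and two carbons. The formal charges on N7 and O2 are gone there. In this ring C6 is bonded to both O2 and O5, keeps its methyl and difluoromethyl groups and is a stereocentre, and C1 keeps the trifluoromethyl group and is double-bonded to N7.

As drawn, from left to right, this step is a 1,3-dipolar cycloaddition of a nitrile oxide to a carbonyl group.

The path of this step comes next. Unless something else is named, barriers are counted from the complex of the two partners and given in electronic energy, in the gas phase, at B3LYP-D3(BJ)/def2-SVP. By bond order is meant the Wiberg bond order in the IAO basis. Take the two bonds that form, looking at C1 with O5 and at O2 with C6. In the calculation, 3% into the stretch of the path in which the bonds change, the electronic energy at B3LYP-D3(BJ)/def2-SVP in the gas phase stands at 9.8 kcal/mol above the complex of the two partners; C1-O5 is 2.33 Å long (bond order 0.05), O2-C6 is 2.51 Å long (0.06).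

Where does the transition state lie? The transition state is reached at 39% of the stretch of the path in which the bonds change. How far have the bond changes come there? Judged by how far the bond changes have come at the transition state, 29% on average (under 40% early, over 60% late), the transition state is early; the per cent of the stretch says where it lies on the way, which is another measure. How high does that point stand? The calculation gives a 17.9 kcal/mol barrier above the complex of the two partners, in electronic energy at B3LYP-D3(BJ)/def2-SVP in the gas phase. Beside it stands an 18.2 kcal/mol barrier above the complex of the two partners, in electronic energy at ωB97M-V/def2-TZVP//B3LYP-D3(BJ)/def2-SVP in the gas phase.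

Then the same pairs of atoms again: C1 with O5, O2 with C6. 97% into the stretch of the path in which the bonds change, the electronic energy at B3LYP-D3(BJ)/def2-SVP in the gas phase stands at 20.7 kcal/mol below the complex of the two partners; C1-O5 is 1.39 Å long (bond order 1.01), O2-C6 is 1.57 Å long (0.84). The path goes on beyond the point at 97% of that stretch: the energy there is still 8.4 kcal/mol above the minimum at the product end of the path. The step as a whole comes to a -29.1 kcal/mol reaction energy between the minima at the two ends of the path, in electronic energy at B3LYP-D3(BJ)/def2-SVP in the gas phase. B3LYP-D3(BJ)/def2-SVP puts this step's reaction energy too high: on the same geometries ωB97M-V/def2-TZVP gives -38.9 kcal/mol.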